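What has to happen to the bonds in `C[C:6]#[N+:1][CH2-:4].C[C:3]#[C:7]C1CCC1>>C[C:6]1=[N:1][CH2:4][C:3](C)=[C:7]1C1CCC1`, and what margin should I keep on the barrier of a further step of this kind?

Let us take it from the bonds. Two bonds have to be made, C6-C7 and C4-C3, and none has to be broken. Each joins an end of one molecule to an end of the other.

As drawn, from left to right, this step is a 1,3-dipolar cycloaddition of a nitrile ylide to an alkyne.

The ylide, `[CH2-:4][N+:1]#[C:6]C`, is a chain of three reacting atoms. C6 carries a methyl group and is triply bonded to N1, which bears a positive formal charge. N1 is singly bonded to C4, a methylene end with a negative formal charge. The alkyne, `C[C:3]#[C:7]C1CCC1`, has C3 and C7 as its triply bonded carbons: C3 carries a methyl group, and C7 carries a cyclobutyl group.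

The product, `C[C:6]1=[N:1][CH2:4][C:3](C)=[C:7]1C1CCC1`, carries no formal charge. What is new in it is a five-membered ring of C6, N1, C4, C3 and C7, with C7-C3 as a double bond and a carbon-nitrogen double bond at C6.

Both barriers count from the separated molecules, at B3LYP-D3(BJ)/def2-SVP in the gas phase, with geometries and harmonic frequencies of that level; in this class two molecules meet at the saddle point.

A barrier with zero-point energy is the electronic barrier plus the change in the energy that vibrations retain at absolute zero.

This step's barrier is 7.9 kcal/mol in electronic energy and 8.8 kcal/mol with zero-point energy: a correction of +0.9 kcal/mol.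

Over 167 counted steps of the class: a median correction of +0.9 kcal/mol, +0.5 kcal/mol to +1.2 kcal/mol for four in five; this step's correction lies inside that range.

For a further step of the class: its electronic barrier plus 0.9 kcal/mol, margin 0.4 kcal/mol: enough in at least four of five counted steps.

Checked on this step itself: 8.8 kcal/mol from the rule, 8.8 kcal/mol from the calculation, a distance of 0.0 kcal/mol, inside the margin.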